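The reaction as drawn for the acetoxy member is `C/[N+:3]([CH2-:8])=[CH:5]/C.CC(=O)O[CH:9]=[CH2:7]>>CC(=O)O[C@H:9]1[C@H:5](C)[N:3](C)[CH2:8][CH2:7]1`. The ylide `[CH2-:8]/[N+:3](C)=[CH:5]\C` is the same in both members: a methyl group on N3, a methyl group on C5, and an unsubstituted methylene end at C8. The alkene is where the two members part. In `[CH2:7]=[CH:9]OC(C)=O` the carbon C9 carries an acetoxy group, and in `[CH2:7]=[CH:9]OC` the same carbon carries a methoxy group. The other alkene carbon, C7, is a bare methylene end in both.

Which atoms does the change touch? Two bonds form, C5-C9 and C8-C7, and they close a five-membered ring that holds N3. The varied group sits directly on an atom that gains a bond, and its oxygen is the atom bonded to C9.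

What would one expect from the structures alone? The forecaster reasoned that the methoxy oxygen would push electron density onto C7 and that this would make the alkene a poor partner for the nucleophilic ylide. It reasoned that the acetoxy oxygen would send its lone pair largely into the neighbouring carbonyl and that this alkene would accept the ylide more readily. The forecaster expected the acetoxy member to have the lower barrier and put a figure on the gap.

Now the barriers. The level is ωB97M-V/def2-TZVP//B3LYP-D3(BJ)/def2-SVP in the gas phase, the energies are given in electronic energy and a barrier is counted from the separated molecules, unless something else is named. The blind forecast that the acetoxy member would have the lower barrier holds: the barrier in electronic energy above the separated molecules at ωB97M-V/def2-TZVP//B3LYP-D3(BJ)/def2-SVP in the gas phase for the methoxy member, 4.6 kcal/mol, is higher than that for the acetoxy member, -0.8 kcal/mol. On the size of the gap, the blind forecast of 2.5 kcal/mol for the gap by which the acetoxy member would lie below the other, both barriers taken in electronic energy above the separated molecules at ωB97M-V/def2-TZVP//B3LYP-D3(BJ)/def2-SVP in the gas phase, came out 2.9 kcal/mol too small. In the calculation, the barrier in electronic energy above the separated molecules at ωB97M-V/def2-TZVP//B3LYP-D3(BJ)/def2-SVP in the gas phase of the acetoxy member lies 5.4 kcal/mol below that of the methoxy member.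

What do the two transition states look like? By bond order is meant the Wiberg bond order in the IAO basis, by charge the IAO charge, at B3LYP-D3(BJ)/def2-SVP. In each member the reacting atoms form a ring of five atoms, and the shape is endo in both. The transition state is early in both members. The two members are about the same in the mean share of their change in bond order that the two forming bonds have made, the charge on C9, the charge on C7 and the synchronicity, all at the transition state.

The bond to ask about next is C5-C9, the one that ends on the carbon bearing the varied group, and beside it C8-C7. C8-C7 and C5-C9 are about equally far along at the transition state of the acetoxy member, and C8-C7 and C5-C9 are about equally far along at the transition state of the methoxy member.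

The charges on the two ylide carbons remain. At C5, the carbon that meets C9, the charge on C5 at the transition state of the methoxy member, -0.15 e, is more negative than that at the transition state of the acetoxy member, -0.11 e. At C8, the carbon that meets C7, the charge on C8 at the transition state of the acetoxy member, -0.31 e, is more negative than that at the transition state of the methoxy member, -0.28 e.

Where does the step end? The acetoxy member ends in `CC(=O)O[C@@H]1CCN(C)[C@H]1C`, the methoxy member in `CO[C@@H]1CCN(C)[C@H]1C`. The reaction energy in electronic energy between the separate, relaxed molecules of the two sides at ωB97M-V/def2-TZVP//B3LYP-D3(BJ)/def2-SVP in the gas phase for the acetoxy member, -71.3 kcal/mol, is lower than that for the methoxy member, -68.4 kcal/mol.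

One comparison of the barriers remains. The barrier in electronic energy above the separated molecules at B3LYP-D3(BJ)/def2-SVP in the gas phase for the methoxy member, 0.9 kcal/mol, is higher than that for the acetoxy member, -4.4 kcal/mol.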